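`Br[C:7]([CH:9]=[CH2:8])=[CH2:5].C1CC1[CH:6]=[O:4]>>Br[C:7]1=[CH:9][CH2:8][O:4][C@@H:6](C2CC2)[CH2:5]1`

`Br[C:7]([CH:9]=[CH2:8])=[CH2:5].COC[CH:6]=[O:4]>>COC[C@H:6]1[CH2:5][C:7](Br)=[CH:9][CH2:8][O:4]1`

The pair shown is made of two reactions of a single class: from left to right as drawn, a hetero-Diels-Alder reaction of a diene with a heterodienophile each time.

The single change between the two reactions is the group on C6: a cyclopropyl group in the cyclopropyl member, a methoxymethyl group in the methoxymethyl member. On the left-hand side of each reaction stand two molecules. One is a diene with bromine on C7, double bonds C5-C7 and C9-C8, and a single bond C7-C9. The other is an aldehyde whose carbon C6 is double-bonded to O4 and carries the varied group. On the right-hand side stands one molecule, with a ring of six atoms in the sequence O4, C6, C5, C7, C9, C8. In both reactions the right-hand side has two bonds that the left-hand side lacks: C5-C6 and C8-O4. C5-C7, C9-C8 and C6-O4 each drops to a single bond, and C7-C9 rises to a double bond. On both sides the varied group stands directly on C6, an atom whose bonds change: the carbonyl carbon on the left, the ring carbon between O4 and C5 on the right. The cyclopropyl member joins C6 through a carbon of its three-membered ring; the methoxymethyl member joins it through a methylene carbon, which places the ether oxygen two bonds from C6.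

The level B3LYP-D3(BJ)/def2-SVP and electronic energy are common to the four reaction energies; right-hand side less left-hand side, taken between the separate, relaxed molecules of the two sides: that is either member's reaction energy; the same structures, those optimised in the gas phase, are used in both media; lower means further towards the negative; at 1.0 kcal/mol or less apart, two reaction energies are too close to call.

Taken in the gas phase, the reaction energy is -25.5 kcal/mol in the cyclopropyl member's case and -31.0 kcal/mol in the methoxymethyl member's: the methoxymethyl member is lower in reaction energy by 5.5 kcal/mol.

In a conductor-like polarizable continuum model of acetonitrile, -22.7 kcal/mol is computed as the reaction energy of the cyclopropyl member, -27.8 kcal/mol as that of the methoxymethyl member: the methoxymethyl member is lower in reaction energy by 5.1 kcal/mol.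

On paper, the methoxymethyl member's reaction forwards and the cyclopropyl member's backwards add up to an exchange, whose energy is the methoxymethyl member's reaction energy less the cyclopropyl member's.

From the gas phase to the conductor-like model of acetonitrile, +2.8 kcal/mol is the shift of the cyclopropyl member's reaction energy and +3.2 kcal/mol that of the methoxymethyl member's; that takes the difference from -5.5 kcal/mol to -5.1 kcal/mol: a change of 0.4 kcal/mol.

The count for this class covers 479 pairs built from 470 reactions: the median sizes are 2.1 kcal/mol for the shift of a reaction energy and 0.6 kcal/mol for the change of a difference; in eight pairs out of ten the change stays at 1.3 kcal/mol or less; for the 337 pairs that can be ranked in the gas phase, the ranking in the conductor-like model of acetonitrile is the same in 318, reversed in 1 and too close to call in 18; that count includes this pair.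

On a further pair from this class, the difference in the conductor-like model of acetonitrile can be put equal to the one in the gas phase, a rule that is off by 1.3 kcal/mol or less eight times out of ten; in 318 of the 337 ranked pairs the lower member stays the same; one reaction energy alone shifts by 2.1 kcal/mol in the median, at least double the 0.6 kcal/mol of a difference; the accuracy of the continuum model is not what these counts test.

In this pair the difference changes by 0.4 kcal/mol, within the rule's 1.3 kcal/mol; in the gas phase as in the conductor-like model of acetonitrile, the lower reaction energy belongs to the methoxymethyl member.

How often such an estimate holds was counted on some computed cases of the class; for further cases it may hold less often.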